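A: The forecaster pictured a four-centre extrusion on seeing the structures.

B: Let us have the structures themselves, and then its reasoning.

A: The reactant is `C=[C:3](C)[CH2:8][C:6](=[O:2])[NH:4]O`, and the products are `[O:2]=[C:6]=[CH2:8]` and `C=[C:3](C)[NH:4]O`. C3 is an alkene carbon that bears a methyl group, and C8 is the methylene group between C3 and C6. N4 carries a hydroxyl group; it sits on the carbonyl carbon C6 in the reactant and on C3 in the product. Between the two drawn sides N4-C3 forms, and C8-C3 and N4-C6 break. C8-C6 rises to a double bond. The reacting atoms C3, C8, C6 and N4 make a ring of four at the transition state.

B: What did the forecaster make of the barrier?

A: The forecaster reasoned that a ring this small would give poor orbital overlap. It thought that an alkene carbon such as C3 would resist substitution.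

B: Did it see anything that might help?

A: The forecaster argued that the nitrogen lone pair could approach the pi system at C3. It thought that the hydroxyl group on N4 would make the nitrogen somewhat more nucleophilic. The forecaster concluded that the barrier would be very high all the same.

B: And the look of the transition state?

A: The forecaster reasoned that two sigma bonds would be given up for one sigma bond and one cumulated pi bond. It expected the products to lie above the reactant in energy for that reason. The forecaster inferred that the transition state would be late.

B: Which lengths did it derive from that?

A: The forecaster expected N4-C6 to be strongly stretched. It expected N4-C3 to be fairly well advanced, since it thought that nitrogen would need a bond to C3 when giving up C6. The energies are electronic energies at B3LYP-D3/TZVP in the gas phase, each side as the set optimised it, each molecule on its own: the energies and the saddle point come from the RGD1 data set, which assigned the saddle point to this reaction with a trained classifier and reports no path followed from it at a DFT level. Ours are the bond orders (Wiberg, IAO basis) and the IAO charges, at B3LYP-D3(BJ)/def2-SVP on the set's geometries.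

B: How long is the new bond at the saddle point?

A: The optimised structure has N4-C3 at 1.59 Å at the transition state. On that length: the forecast of 1.60 Å for N4-C3 came out 0.01 Å too long, which counts as a hit.

B: And the amide bond?

A: The calculation finds N4-C6 at 1.59 Å. The forecast of 2.10 Å for N4-C6 came out 0.51 Å too long.

B: What of the carbon-carbon bond that breaks?

A: The same structure shows C8-C3 at 1.99 Å, with a bond order of 0.51 for C8-C3.

B: How do the bond orders of the two bonds to nitrogen stand?

A: The analysis assigns a bond order of 0.76 for N4-C3 and a bond order of 0.73 for N4-C6. The bond order of C8-C3 at the transition state, 0.51, is smaller than that of N4-C6, 0.73.

B: And the two bonds inside the departing two-carbon unit?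

A: Within that unit there are a bond order of 1.21 for C8-C6 at the transition state and a bond order of 1.84 for C6-O2.

B: How far has each forming or breaking bond come, as a share of its own change?

A: In shares: N4-C3 has made 69% of its change in bond order, C8-C3 has made 49% of its change in bond order, and N4-C6 has made 39% of its change in bond order. At the transition state, N4-C3 is further along than N4-C6. Over the set, the three forming and breaking bonds have made 52% of their change in bond order on average at the transition state, alongside a synchronicity of 0.84 at the transition state.

B: Where does that place the saddle point?

A: As to its position, the blind forecast that the transition state would be late does not hold: the saddle point is central.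

B: Now the energies. How do the two sides compare?

A: The product side comes with a reaction energy of 35.2 kcal/mol. For the way back there is a 50.2 kcal/mol reverse barrier above the separate products.

B: And the forward climb?

A: The forward step has a barrier of 85.4 kcal/mol above the reactant. For this remaining item, the blind forecast of 85.0 kcal/mol for the barrier came out 0.4 kcal/mol too low, which counts as a hit.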